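Before any energy, what does the drawing itself settle? The azide `COC(=O)[N:5]=[N+:3]=[N-:8]` has its ester group on N5, at one end of the three-nitrogen chain. N3 stands in the middle, and N8 at the far end carries no substituent. The alkyne `C[C:7]#[C:4]C(C)C` has an isopropyl group on C4 and a methyl group on C7. Both carbons of the triple bond bear an alkyl group, and the difference between them is the branching of that group.

What must happen next? Each end of the azide has to bond to one alkyne carbon, and two pairings exist. Path 2 is drawn as `COC(=O)[N:5]=[N+:3]=[N-:8].CC(C)[C:4]#[C:7]C>>COC(=O)[n:5]1[n:3][n:8][c:7](C)[c:4]1C(C)C`: N5-C4 forms and N8-C7 forms. Path 1 is drawn as `COC(=O)[N:5]=[N+:3]=[N-:8].CC(C)[C:4]#[C:7]C>>COC(=O)[n:5]1[n:3][n:8][c:4](C(C)C)[c:7]1C`: N5-C7 forms and N8-C4 forms. Both close a ring of five atoms, and C4-C7, drawn as a triple bond in the alkyne, stands in that ring.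

What separates the two products, then? In `COC(=O)[n:5]1[n:3][n:8][c:7](C)[c:4]1C(C)C` the ring atom N5 with its ester group is bonded to C4 with its isopropyl group, and C7 with its methyl group is bonded to N8. In `COC(=O)[n:5]1[n:3][n:8][c:4](C(C)C)[c:7]1C` N5 is bonded to C7 with its methyl group, and C4 with its isopropyl group is bonded to N8.

What would one expect from these structures alone? The forecaster judged that the two alkyl groups would give the alkyne carbons nearly the same electronic character. The forecaster reasoned that path 2 would bring the ester group close to the branched isopropyl group at the transition state, and that path 1 would set it beside the small methyl group. It thought that this closeness would carry a penalty on path 2 alone. The forecaster expected that path 1 would have the lower barrier.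

The level is ωB97M-V/def2-TZVP//B3LYP-D3(BJ)/def2-SVP in the gas phase, the energies are given in electronic energy and a barrier is counted from the separated molecules, unless something else is named. The blind forecast that path 1 would have the lower barrier does not hold: the barrier in electronic energy above the separated molecules at ωB97M-V/def2-TZVP//B3LYP-D3(BJ)/def2-SVP in the gas phase on path 2, 20.2 kcal/mol, and that on path 1, 20.6 kcal/mol, are about the same.

What can be said of the gap itself? On that question, the barrier in electronic energy above the separated molecules at ωB97M-V/def2-TZVP//B3LYP-D3(BJ)/def2-SVP in the gas phase of path 1 and that of path 2 lie 0.4 kcal/mol apart, which counts as about the same. As for a ranking of the two, path 2 and path 1 lie too close to name a winner.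

The next question concerns the transition states themselves, and two terms need defining for it. By bond order is meant the Wiberg bond order in the IAO basis, by charge the IAO charge, at B3LYP-D3(BJ)/def2-SVP. How much has happened by the transition state? The transition state is early in both paths. Do the two paths part in the progress of the forming bonds or in the charges on the nitrogen ends? The two paths are about the same in the mean share of their change in bond order that the two forming bonds have made, the charge on N5, the charge on N8 and the synchronicity, all at the transition state.

That leaves the alkyne carbons, where the two paths differ by construction: C4 meets N5 on path 2, and C7 meets N5 on path 1. The calculation finds 0.01 e on C4 at the transition state of path 2 and -0.06 e on C7. The other pairing comes with 0.02 e on C7 at the transition state of path 1 and -0.07 e on C4.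

What of the two products once relaxed? The reaction energy in electronic energy between the separate, relaxed molecules of the two sides at ωB97M-V/def2-TZVP//B3LYP-D3(BJ)/def2-SVP in the gas phase on path 2, -64.5 kcal/mol, is higher than that on path 1, -66.5 kcal/mol.

What do the barriers look like at the level that supplied the geometries? The barrier in electronic energy above the separated molecules at B3LYP-D3(BJ)/def2-SVP in the gas phase on path 2, 13.4 kcal/mol, and that on path 1, 13.7 kcal/mol, are about the same.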